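In `c1(c(OC)[c:2]c(OC[CH:5]=[CH2:4])cc1OC)CCC(=O)c1ccc(OC)cc1>>C1Oc2cc(c(CCC(c3ccc(OC)cc3)=O)c([c:2]2[C@@H:5]1[CH2:4])OC)OC`, the ring carbon C2 carries the unpaired electron. One neighbour of C2 bears the allyloxy group and the other a methoxy group. C5 is the internal alkene carbon of the allyl group, and C4 is its terminal methylene. The drawing shows a five-membered ring closure by an aryl radical on an allyl group. The C5-C2 bond forms and C4-C5 turns into a single bond, and the unpaired electron of the product stands on C4.

The forecaster reasoned that an aryl radical should be among the most reactive carbon radicals, because its unpaired electron has no delocalisation to lose. The forecaster argued that the new carbon-carbon bond should be much stronger than the alkene pi bond it replaces. A strongly exothermic step should have an early transition state. The forecaster judged that the barrier should hold only the cost of rotating the allyl arm plus the intrinsic barrier of addition. The forming C5-C2 bond should be long at the saddle point, beyond a normal single bond.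

The transition state shows a C5-C2 distance of 2.28 Å at the transition state and C4-C5 at 1.35 Å at the transition state. The guess of 2.33 Å for C5-C2 proved 0.05 Å too long. For comparison, the optimised structures on either side have C4-C5 at 1.32 Å at the path's start, C4-C5 at 1.49 Å at the path's product end and C5-C2 at 1.54 Å at the path's end.

How high is the barrier? Both energies and geometries were produced by OrbMol v2 (a neural network potential). On the energies, the measure is gas-phase electronic energy, from the starting minimum. This step has a barrier of 2.5 kcal/mol. The blind guess of 5.0 kcal/mol for the barrier came out 2.5 kcal/mol too high. The energy balance of the ring closure is a reaction energy of -30.3 kcal/mol from start to end of the path. A single starting conformer underlies the barrier. The potential aims to copy ωB97M-V with def2-TZVPD.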